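Two bonds have to be made across `CC(C)[C:9]#[N+:8][O-:6].C[C:4]#[C:5]C=O>>CC(C)[c:9]1[n:8][o:6][c:4](C)[c:5]1C=O`: C9-C5 and O6-C4. Nothing is drawn as breaking. Reading the drawing as a bench chemist does, C9 carries the isopropyl group and is bonded to N8, and N8 is bonded to O6. On the other molecule, C4 carries the methyl group, C5 carries the aldehyde group, and a triple bond joins these two carbons. The new bonds therefore pair the carbon end of the first molecule with the carbon bearing the aldehyde group, and its oxygen end with the carbon bearing the methyl group. As drawn, from left to right, this step is a 1,3-dipolar cycloaddition of a nitrile oxide to an alkyne.

At the saddle point, the reacting atoms C9, N8, O6, C4 and C5 form a ring of five atoms. That saddle point and the minima on both sides were optimised at B3LYP-D3(BJ)/def2-SVP, in the gas phase. Every other level here is a single point on those same structures. For anyone planning this coupling, the open questions are plain. How high is the barrier between the two molecules and the product? How much energy does the step give out? And how far do those numbers differ from one level to the next, with the structures left untouched?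

What follows is electronic energy at B3LYP-D3(BJ)/def2-SVP in the gas phase, with each barrier counted from the separated molecules, wherever nothing else is named. In the calculation, the two molecules face a 5.7 kcal/mol barrier above the separated molecules, in electronic energy at B3LYP-D3(BJ)/def2-SVP in the gas phase. The step as a whole comes with a reaction energy of -86.6 kcal/mol between the separate, relaxed molecules of the two sides, in electronic energy at B3LYP-D3(BJ)/def2-SVP in the gas phase.

Next comes a single point on the same structures. Here the two molecules face a 12.7 kcal/mol barrier above the separated molecules, in electronic energy at B3LYP/def2-SVP//B3LYP-D3(BJ)/def2-SVP in the gas phase. The step as a whole carries a reaction energy of -78.5 kcal/mol between the separate, relaxed molecules of the two sides, in electronic energy at B3LYP/def2-SVP//B3LYP-D3(BJ)/def2-SVP in the gas phase. As for the dispersion term, at B3LYP-D3(BJ)/def2-SVP, in electronic energy, the D3(BJ) dispersion term lowers the barrier, counted from the separated molecules, by 7.0 kcal/mol.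

One more single point on the same structures remains. The calculation now has a 9.7 kcal/mol barrier above the separated molecules, in electronic energy at ωB97X-D/def2-SVP//B3LYP-D3(BJ)/def2-SVP in the gas phase. For the step as a whole, it has a reaction energy of -92.0 kcal/mol between the separate, relaxed molecules of the two sides, in electronic energy at ωB97X-D/def2-SVP//B3LYP-D3(BJ)/def2-SVP in the gas phase. Measured against the level at which the structures were optimised, from B3LYP-D3(BJ)/def2-SVP to ωB97X-D/def2-SVP//B3LYP-D3(BJ)/def2-SVP the barrier, counted from the separated molecules, rises by 4.0 kcal/mol; both barriers are in electronic energy in the gas phase.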